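`C/[N+:10]([CH2-:5])=[CH:1]/[C:9](C)=[O:7].N#CC[CH:6]=[CH2:3]`

Both reactions start from a dipole with the same core. A methylene end, C5, is drawn with the negative charge, and it sits on a nitrogen, N10, that bears a methyl group and the positive charge. N10 is also joined to C1. The partner in both is `[CH2:3]=[CH:6]CC#N`, a terminal alkene of C3 and C6 with a cyanomethyl group on C6. The one difference sits on C1: an acetyl group in `[CH2-:5]/[N+:10](C)=[CH:1]\[C:9](C)=[O:7]`, a vinyl group in `C=C/[CH:1]=[N+:10](\[CH2-:5])C`. C1 is itself a reacting atom. C1-C3 forms, C5-C6 forms, and the product holds a ring of five atoms.

What might that one group do? The forecaster assumed that the rate would hang on how high the filled orbital of the dipole lay. It reasoned that the acetyl group would pull negative charge toward its oxygen and make that orbital lie lower. It reasoned that the vinyl group would extend the conjugation and push that orbital up. The forecaster expected the vinyl member to have the lower barrier and also guessed the size of the gap.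

Unless something else is named, an energy here is an electronic energy at ωB97M-V/def2-TZVP on geometries from B3LYP-D3(BJ)/def2-SVP in the gas phase, and a barrier is counted from the separated molecules. The blind forecast that the vinyl member would have the lower barrier holds: the barrier in electronic energy above the separated molecules at ωB97M-V/def2-TZVP//B3LYP-D3(BJ)/def2-SVP in the gas phase for the acetyl member, 4.4 kcal/mol, is higher than that for the vinyl member, -0.4 kcal/mol. On the gap itself, the blind forecast of 2.5 kcal/mol for the gap by which the vinyl member would lie below the other, both barriers taken in electronic energy above the separated molecules at ωB97M-V/def2-TZVP//B3LYP-D3(BJ)/def2-SVP in the gas phase, came out 2.3 kcal/mol too small.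

What separates the two members in energy at the saddle point? In the calculation, the barrier in electronic energy above the separated molecules at ωB97M-V/def2-TZVP//B3LYP-D3(BJ)/def2-SVP in the gas phase of the vinyl member lies 4.8 kcal/mol below that of the acetyl member.

Each transition state can now be taken bond by bond. By bond order is meant the Wiberg bond order in the IAO basis, by charge the IAO charge, at B3LYP-D3(BJ)/def2-SVP. The question at C1 is its distance to C3. The acetyl member shows C1-C3 measuring 2.43 Å at the transition state of the acetyl member, and the vinyl member shows C1-C3 measuring 2.46 Å at the transition state of the vinyl member. At the methylene end, C5-C6 at the transition state of the vinyl member, 2.33 Å, is longer than that bond at the transition state of the acetyl member, 2.24 Å. Within the acetyl member, C5-C6 at the transition state of the acetyl member, 2.24 Å, is shorter than C1-C3, 2.43 Å. Within the vinyl member, C1-C3 at the transition state of the vinyl member, 2.46 Å, is longer than C5-C6, 2.33 Å.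

Where do these structures stand on the path? The optimised geometries give the answer: the transition state is early in both members.

What sits on the reacting carbons of the dipole? Here the charge on C1 at the transition state of the vinyl member, -0.12 e, is more positive than that at the transition state of the acetyl member, -0.17 e, and the charge on C5 at the transition state of the vinyl member, -0.25 e, is more negative than that at the transition state of the acetyl member, -0.21 e. On the alkene side, the charge on C6 at the transition state of the acetyl member, -0.16 e, and that at the transition state of the vinyl member, -0.16 e, are about the same.

Where does the step end? For the finished rings, the reaction energy in electronic energy between the separate, relaxed molecules of the two sides at ωB97M-V/def2-TZVP//B3LYP-D3(BJ)/def2-SVP in the gas phase for the acetyl member, -57.1 kcal/mol, is higher than that for the vinyl member, -69.8 kcal/mol.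

Does the C5-C6 distance at the transition state go along with the barrier here?

In this pair the lower barrier in electronic energy above the separated molecules at ωB97M-V/def2-TZVP//B3LYP-D3(BJ)/def2-SVP in the gas phase goes with the longer C5-C6 distance at the transition state.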